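How far apart do two kinds of calculation place the barrier of this step, and what can I take from that for the next step of its sort?

Start with the drawing, `C#[CH:9].C[N:2](O)[C:8](=O)O>>C#[C:9][N:2](C)O.O=[CH:8]O`, and with what sits at the reacting atoms: H9 and a triple bond on C9; a methyl group, a hydroxyl group and C8 on N2; a doubly bonded oxygen and a second hydroxyl group on C8. Sorted by what happens to the bonds, this step stands with steps that start from two molecules, from a public data set, recomputed alike, in which likewise a carbon-hydrogen bond forms, a carbon-nitrogen bond forms, a carbon-hydrogen bond breaks and a carbon-nitrogen bond breaks. The sorting looks at the changing bonds and at which of them share an atom, at nothing beyond in the molecules; the members hold up to 9 non-hydrogen atoms.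

The molecule that holds C9 is ethyne, and the one that holds N2 and C8 is a carbamic acid with both substituents on its nitrogen. Four bonds change. C9-H9 breaks and C8-H9 forms, which hands H9 from the alkyne carbon to the carbonyl carbon. N2-C8 breaks and N2-C9 forms, which hands N2 the other way. At the saddle point the reacting atoms C9, H9, C8 and N2 make a ring of four atoms. Two new molecules result: C9 now bears N2, giving a hydroxylamine with an ethynyl group on its nitrogen, and C8 now bears the former H9, giving formic acid.

Gas phase, electronic energies, barriers from the separated molecules; the geometries come from B3LYP-D3(BJ)/def2-SVP. This step's barrier reads 77.2 kcal/mol at B3LYP-D3(BJ)/def2-SVP and 89.2 kcal/mol at ωB97M-V/def2-TZVP, a move by +12.0 kcal/mol. Over 60 steps of the class, computed alike, that change has a median of +6.6 kcal/mol; its middle eight tenths run from +4.9 kcal/mol to +11.8 kcal/mol: this step lies over the upper end of that span. The barrier at ωB97M-V/def2-TZVP of a next step computed alike is estimated by its barrier at B3LYP-D3(BJ)/def2-SVP with the class's median added, give or take 5.2 kcal/mol: the sum lay that near in eight of ten or more of the steps counted. With nothing added this step's barriers at B3LYP-D3(BJ)/def2-SVP and at ωB97M-V/def2-TZVP lie 12.0 kcal/mol apart; the class's median added gives a sum of 83.8 kcal/mol, 5.4 kcal/mol away: outside the allowance. This step is one of the 60 steps counted.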